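`CO[CH:1]=[C:8]=O.Fc1cc(F)cc([CH:9]=[O:3])c1`

Bonds to make: C1-C9 forms between the end carbon of the ketene and the aldehyde carbon, and C8-O3 forms between the central ketene carbon and the aldehyde oxygen. No bond breaks as drawn. C1-C8 drops to a single bond, and C9-O3 drops to a single bond. Whole reaction with labels, for later: `CO[CH:1]=[C:8]=O.Fc1cc(F)cc([CH:9]=[O:3])c1>>CO[C@@H:1]1[C:8](=O)[O:3][C@H:9]1c1cc(F)cc(F)c1`.

The ketene is `CO[CH:1]=[C:8]=O`, methoxyketene. Its end carbon C1 carries one hydrogen and the methoxy group, attached through the methoxy oxygen, so a reacting atom has that group directly on it. Its central carbon C8 carries only C1 and its own oxygen, which has no label and takes no part in the bond list.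

The other molecule is `[O:3]=[CH:9]c1cc(F)cc(F)c1`, a benzaldehyde with two fluorines on its aromatic ring. C9 is the aldehyde carbon, with one hydrogen and the ring on it, and O3 is the aldehyde oxygen. The two fluorines stand meta to the ring carbon that bears C9, one on each side, and neither is on a ring carbon adjacent to it.

The product is `CO[C@@H:1]1[C:8](=O)[O:3][C@H:9]1c1cc(F)cc(F)c1`, a cyclic ester with a four-membered ring. Going round that ring: C1, C8, O3, C9, and back to C1. The methoxy group stays on C1, which now sits between C8 and C9 in the ring and keeps its hydrogen. The unlabelled ketene oxygen stays on C8 as the carbonyl oxygen of the ester, and O3 is the ring oxygen of that ester. The difluorophenyl ring stays on C9, beside O3, and C9 keeps its hydrogen too. C1 and C9 each carry four different groups in the product, and the drawing fixes the configuration at both.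

40 reactions that we have computed ourselves make up a card of this reaction's class: each, as drawn, a [2+2] cycloaddition of a ketene with a carbonyl compound to a beta-lactone, each with a path that joins its two ends; all of them pair a monosubstituted ketene with an aromatic aldehyde. The level is ωB97M-V/def2-TZVP//B3LYP-D3(BJ)/def2-SVP in the gas phase, the energies are electronic, and a barrier counts from the separated molecules. The card's median barrier is 19.0 kcal/mol, and eight of ten of its barriers lie between 12.4 kcal/mol and 24.0 kcal/mol. With each member left out in turn, the median of the others misses its barrier by 3.7 kcal/mol on the mean and comes within two kcal/mol for 30% of them. This reaction's own estimate, made without it, is 19.1 kcal/mol. The barrier from the calculation itself is 12.5 kcal/mol. Among the card's barriers this one lies at the lower edge of the span that holds eight of ten. The estimate missed by 6.6 kcal/mol, too high; that is larger than the card's mean error of 3.7 kcal/mol. At the saddle point, C1-C9 measures 2.45 Å to 2.60 Å in eight of ten of the card's reactions, 2.54 Å by the card's estimate and 2.60 Å in the calculation; C8-O3 measures 1.62 Å to 1.78 Å in eight of ten of the card's reactions, 1.70 Å by the card's estimate and 1.85 Å in the calculation. Judged by how far the bond changes have come, the transition state is early.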